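`CO/[CH:5]=[CH:6]/[CH:1]=[CH:8]/C.FC(F)(F)[CH:7]=[O:2]>>CO[C@@H:5]1[CH:6]=[CH:1][C@H:8](C)[C@@H:7](C(F)(F)F)[O:2]1`

`CO/[CH:5]=[CH:6]/[CH:1]=[CH:8]/C.C[CH:7]=[O:2]>>CO[C@@H:5]1[CH:6]=[CH:1][C@H:8](C)[C@@H:7](C)[O:2]1`

Each of the two reactions drawn here, read from left to right, is a hetero-Diels-Alder reaction of a diene with a heterodienophile.

One swap separates the two: the trifluoromethyl member carries a trifluoromethyl group on C7, and the methyl member carries a methyl group on that same carbon. The diene is shared, an open chain of four carbons in the sequence C5, C6, C1, C8. Its double bonds are C6-C5 and C8-C1, with a methoxy group on C5 and a methyl group on C8. The partner in each case is an aldehyde: C7 holds one hydrogen and the varied group, and is double-bonded to O2.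

The bond changes are the same in both members. Two bonds form, C8-C7 and C5-O2, and no bond breaks outright. C7-O2, C6-C5 and C8-C1 each drop to a single bond, and C1-C6 rises to a double bond. So the varied group sits directly on a reacting atom, the carbon that gains the new C8-C7 bond.

Each product is a six-membered ring of O2, C5, C6, C1, C8 and C7, with C1-C6 as its one double bond. C5 bears the methoxy group and is also bonded to the ring oxygen O2. C8 bears its methyl group, and C7 bears the varied group. Each product is drawn as one stereoisomer, with stereocentres at C5, C8 and C7.

The zero of both barriers is the separated molecules; a gap is called only where it is larger than 1.0 kcal/mol; no structure is optimised anew for the other kind of energy: geometries and harmonic frequencies are those of B3LYP-D3(BJ)/def2-SVP; the numbers compared are barriers at B3LYP-D3(BJ)/def2-SVP in the gas phase; 298.15 K and 1 atm, ideal gas, are the conditions of the free energies; the free energy, unlike the electronic energy, counts that two separate molecules give up free motion to reach one saddle point.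

In electronic energy, the trifluoromethyl member has a barrier of 5.1 kcal/mol and the methyl member one of 18.6 kcal/mol; the trifluoromethyl member's is the lower by 13.5 kcal/mol.

The trifluoromethyl member's barrier stands at 20.7 kcal/mol and the methyl member's at 33.9 kcal/mol in free energy; between the two lies a gap of 13.2 kcal/mol, the trifluoromethyl member being the lower.

With the change of the kind of energy the trifluoromethyl member's barrier moves by +15.6 kcal/mol and the methyl member's by +15.3 kcal/mol; taken as the methyl member's barrier less the trifluoromethyl member's, the gap is +13.5 kcal/mol in electronic energy and +13.2 kcal/mol in free energy, a move of 0.3 kcal/mol.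

Over 509 counted pairs, made of 516 reactions of this class, the same change of the kind of energy moves a barrier by 15.2 kcal/mol in the median and a pair's gap by 0.4 kcal/mol, sizes without sign; eight of ten gaps move by 0.7 kcal/mol or less; the order that is called in electronic energy, in 357 pairs, stands in free energy in 325, is turned round in none and is too close to call in 32; the count takes in this pair too.

Should a further pair of this class come up, what the gap is in electronic energy serves as the estimate in free energy, and eight of ten stay within 0.7 kcal/mol of that; against a gap's 0.4 kcal/mol, a barrier's own median move is 15.2 kcal/mol: twice as much or more; these numbers are on the change of the kind of energy alone, not on how true the harmonic treatment is.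

This pair's own move of the gap, 0.3 kcal/mol, lies within the 0.7 kcal/mol that covers eight cases of ten; the order of the two holds, with the trifluoromethyl member the lower in electronic energy as in free energy.

How often such an estimate holds was counted on some computed cases of the class; for further cases it may hold less often.

Each member's transition state is the exo one; the endo paths are not compared here.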